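In `C[C:10]1=[CH:8][CH:6]=[C:4](c2ccc(Br)cc2)[CH2:2][S:9](=O)(=O)[CH2:3]1>>C[C:10](/[CH:8]=[CH:6]\[C:4](c1ccc(Br)cc1)=[CH2:2])=[CH2:3].O=[S:9]=O` the bonds that have to be broken are C2-S9 and C3-S9, and no pair of atoms unbonded in the reactant becomes bonded. The step drawn here, read from left to right, is a cheletropic loss of sulfur dioxide from a 2,7-dihydrothiepine 1,1-dioxide to a hexa-1,3,5-triene whose middle double bond is cis along the chain. The reactant `C[C:10]1=[CH:8][CH:6]=[C:4](c2ccc(Br)cc2)[CH2:2][S:9](=O)(=O)[CH2:3]1` is a seven-membered ring of six carbons and one sulfur. S9 bears two oxo oxygens and is bonded to the methylene carbons C2 and C3. C2 is bonded to C4, and C3 is bonded to C10. The ring carbons between them form a diene: C4 is doubly bonded to C6, C6 singly to C8, and C8 doubly to C10. C4 carries a phenyl ring with bromine para to the point of attachment, C10 carries a methyl group, and C6 and C8 carry one hydrogen each. Each of C2 and C3 is attached to one end of that diene. When C2-S9 and C3-S9 break, S9 departs with its two oxygens as sulfur dioxide, `O=S=O`, bonded to no carbon. The carbons left behind form the open chain `[CH2:3]=[C:10](C)/[CH:8]=[CH:6]\[C:4](=[CH2:2])c1ccc(Br)cc1`, running from C2 through C4, C6, C8 and C10 to C3. C2-C4 rises to a double bond, C6-C8 rises to a double bond, and C10-C3 rises to a double bond; C4-C6 drops to a single bond, and C8-C10 drops to a single bond. C2 and C3 now each bear two hydrogens as the methylene ends of the chain, C2 on the aryl-bearing C4 and C3 on the methyl-bearing C10. Barriers from the reactant at its lowest located minimum, in electronic energy, in the gas phase, on geometries optimised at B3LYP-D3(BJ)/def2-SVP. From B3LYP-D3(BJ)/def2-SVP to B3LYP-D3(BJ)/def2-TZVP this step's barrier goes from 23.2 kcal/mol to 27.4 kcal/mol: by +4.2 kcal/mol. Among the 109 steps of its class computed alike the median move is +4.9 kcal/mol; between +4.3 kcal/mol and +5.3 kcal/mol lie eight of ten: this step lies under the lower end of that span. What carries over to a next step computed alike is the barrier at B3LYP-D3(BJ)/def2-SVP plus the class's median, with an allowance of 0.6 kcal/mol, as an estimate of the barrier at B3LYP-D3(BJ)/def2-TZVP: of the steps counted, eight of ten or more bear that out. Left as it stands, this step's 23.2 kcal/mol at B3LYP-D3(BJ)/def2-SVP lies 4.2 kcal/mol from its barrier at B3LYP-D3(BJ)/def2-TZVP; the sum with the median, 28.1 kcal/mol, is 0.7 kcal/mol off, outside the allowance. This step belongs to the 109 steps counted. With the geometries unchanged, a better level, ωB97M-V/def2-TZVP, gives this step a barrier of 39.7 kcal/mol.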